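Question: which bonds change in `C[C:6](=[O:1])/[CH:2]=[C:4](/c1ccco1)[CH3:5]>>C/[C:6]([OH:1])=[CH:2]/[C:4](c1ccco1)=[CH2:5]`, and what stands at the reacting atoms on each side?

H5-O1 has to be made and H5-C5 has to be broken. The step drawn here, read from left to right, is a [1,5] sigmatropic shift of hydrogen from a methyl group, cis to the carbonyl group, to the oxygen of an enone or enal, giving a dienol. The reactant `C[C:6](=[O:1])/[CH:2]=[C:4](\[CH3:5])c1ccco1` is the enone. Its carbonyl carbon C6 is double-bonded to O1 and carries a methyl group and C2. C2 bears one hydrogen and is double-bonded to C4. C4 carries the methyl carbon C5 and a furan ring, attached through the ring carbon next to the ring oxygen. The product `[CH2:5]=[C:4](/[CH:2]=[C:6](/C)[OH:1])c1ccco1` is the dienol, an isomer of the reactant, and both molecules are neutral as drawn. H5 passes from C5 to O1, the two ends of the chain C5, C4, C2, C6, O1. O1 is now a hydroxyl oxygen on C6. C6-O1 drops to a single bond. C2-C6 rises to a double bond, with C6 as the enol carbon. C4-C2 drops to a single bond. C5-C4 rises to a double bond, and C5 becomes a methylene end with two hydrogens. In the product, C4 bears three carbon neighbours: C5, C2 and the ring carbon. C2 still bears its one hydrogen and now links the two carbon-carbon double bonds of the diene.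

By reaction energy is meant the difference between the reactant and the product, each at its lowest located minimum; the geometries come from B3LYP-D3(BJ)/def2-SVP and stay the same at both levels; the energies are electronic, in the gas phase. The reaction energy of this step is 12.2 kcal/mol at M06-2X/def2-TZVP, 13.6 kcal/mol at ωB97M-V/def2-TZVP, a shift of +1.4 kcal/mol. For this class (153 counted steps), the same change of level shifts the reaction energy by +1.8 kcal/mol in the median, by +1.5 kcal/mol to +2.0 kcal/mol in eight of ten; this step is among those counted and lies under that span. For a further step of this class, add 1.8 kcal/mol to its reaction energy at M06-2X/def2-TZVP to estimate the one at ωB97M-V/def2-TZVP, with a margin of 0.3 kcal/mol (how far the span above reaches from its median); the margin tells how well the one level can stand in for the other in this class, not how accurate either is. Worked on this step, 12.2 kcal/mol plus 1.8 kcal/mol makes 14.0 kcal/mol, against 13.6 kcal/mol at ωB97M-V/def2-TZVP, 0.4 kcal/mol away, outside the margin.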